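Two new bonds have to be made in `CS(=O)(=O)[N:1]=[N+:4]=[N-:5].C1CC1[CH:6]=[CH2:3]>>CS(=O)(=O)[N:1]1[N:4]=[N:5][CH2:3][C@H:6]1C1CC1`: N1-C6 and N5-C3. N1-N4 drops to a single bond. C6-C3 drops to a single bond too. Take the azide `CS(=O)(=O)[N:1]=[N+:4]=[N-:5]` as a chain of three nitrogens: N1 carries the sulfonyl group, N4 stands in the middle with the formal plus charge, and N5 is the outer end with the formal minus charge. The alkene `[CH2:3]=[CH:6]C1CC1` has C3 as its methylene end and C6 as the carbon that carries the cyclopropyl ring. So N1 ends up on the ring-bearing carbon and N5 on the methylene end. The new ring in `CS(=O)(=O)[N:1]1[N:4]=[N:5][CH2:3][C@H:6]1C1CC1` has five atoms, N1, N4, N5, C3 and C6, with the sulfonyl group still on N1 and the cyclopropyl ring still on C6. Every atom of both molecules ends up in the product, so there is no by-product to deal with at work-up.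

The step drawn here, read from left to right, is a 1,3-dipolar cycloaddition of an azide to an alkene.

Two things interest me as someone who makes molecules: where the top of the climb lies on the path, and how the work is shared between the two new bonds. A word on the numbers first. Throughout, unless something else is named, barriers are counted from the complex of the two partners and given in electronic energy, in the gas phase, at B3LYP-D3(BJ)/def2-SVP. Also, by bond order is meant the Wiberg bond order in the IAO basis.

Where does the transition state lie? The transition state lies at 42% of the stretch of the path in which the bonds change. The two atom pairs to watch there are N1 with C6 and N5 with C3. 42% into the stretch of the path in which the bonds change, the electronic energy at B3LYP-D3(BJ)/def2-SVP in the gas phase stands at 19.1 kcal/mol above the complex of the two partners; N1-C6 is 2.25 Å long (bond order 0.25), N5-C3 is 2.06 Å long (0.42). The calculation puts the price of that saddle point at a barrier of 19.1 kcal/mol at B3LYP-D3(BJ)/def2-SVP in the gas phase, in electronic energy, above the complex of the two partners. Beside it stands a barrier of 22.8 kcal/mol at ωB97M-V/def2-TZVP//B3LYP-D3(BJ)/def2-SVP in the gas phase, in electronic energy, above the complex of the two partners.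

Do the two new bonds grow together, or does one go ahead of the other? Along the path N1-C6 lags behind N5-C3. By what point on the path has each new bond made half of its change? N5-C3 has made half of its change by 47% of the stretch of the path in which the bonds change, and N1-C6 has made half of its change by 64% of that stretch. Is this transition state early or late? Early or late is judged here by the bond orders: on average the two forming bonds have come 34% of their way at the transition state (early under 40%, late over 60%), which makes it early; the place on the way, in per cent of the stretch, is a second measure. The path has a single stage.

Now watch N1-C6 and N5-C3 once more, on the product side of the saddle point. 73% into the stretch of the path in which the bonds change, the electronic energy at B3LYP-D3(BJ)/def2-SVP in the gas phase stands at 8.3 kcal/mol above the complex of the two partners; N1-C6 is 1.97 Å long (bond order 0.57), N5-C3 is 1.61 Å long (0.87). The path goes on beyond the point at 73% of that stretch: the energy there is still 28.0 kcal/mol above the minimum at the product end of the path. For the step as a whole, the calculation has a reaction energy of -19.7 kcal/mol at B3LYP-D3(BJ)/def2-SVP in the gas phase, in electronic energy, between the minima at the two ends of the path.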